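A: The forecaster could see the two drawn structures, the list of bonds that change, the method and the medium. It saw no number from the calculation. The reactant is `CC(C)[C:6](=[C:4]=N)[CH2:7][CH:5]=O` and the product is `[H]/N=[C:4](\[CH:5]=O)[C:6](C(C)C)=[CH2:7]`.

B: What do the drawings alone say?

A: In the reactant C5, the formyl carbon, is bonded to C7, and C7 is bonded to C6. C6 carries the isopropyl group and is doubly bonded to C4, which is doubly bonded to nitrogen. In the product C5 is bonded to C4. So C4-C5 forms and C5-C7 breaks. C6-C7 rises to a double bond, and C4-C6 drops to a single bond. The reacting atoms make a ring of four.

B: How did the forecaster get to a barrier?

A: The forecaster reasoned that the migrating carbon would have to keep partial bonds to two centres at once, with poor overlap, so the shift should be demanding. It thought that the carbonyl group could take up electron density and soften this. It also expected a pull from a product that should be the stabler side.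

B: And the look of the transition state?

A: The forecaster argued that both changing bonds share the same migrating carbon, so the transition state should be central. It expected C4-C5 to be somewhat longer there than C5-C7.

B: Then the geometry. What does the saddle point look like?

A: The calculation gives lengths of 1.82 Å for C4-C5 and 1.89 Å for C5-C7 at the transition state. So the forecast that C4-C5 would be the longer of the two does not hold.

B: And the bond orders? Say what they mean.

A: Here bond orders are Wiberg bond orders in the IAO basis and charges are IAO charges, at B3LYP-D3(BJ)/def2-SVP on the data set's geometries. The calculation gives C4-C5 with a bond order of 0.55 at the transition state and C5-C7 with a bond order of 0.56. On the share of change: C4-C5 stands at 56% of its change in bond order, and C5-C7 stands at 43% of its change in bond order. For the pair, the two forming and breaking bonds have made 50% of their change in bond order on average.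

B: The two bonds of the carbon frame?

A: The calculation gives C6-C7 with a bond order of 1.23 and C4-C6 with a bond order of 1.20.

B: Now the energies. Under which convention?

A: For the energies, what follows is electronic energy at B3LYP-D3/TZVP in the gas phase wherever nothing else is named, with each barrier counted from the reactant as the data set optimised it on its own. The RGD1 data set reports no path followed from this saddle point at a DFT level; it assigned the saddle point to this reaction with a trained classifier; the energies, at B3LYP-D3/TZVP, are the set's own, and the bond orders and charges are ours, at B3LYP-D3(BJ)/def2-SVP on the set's geometries.

B: How high is the climb?

A: The calculation gives a 62.8 kcal/mol barrier in electronic energy at B3LYP-D3/TZVP in the gas phase (above the reactant as the data set optimised it on its own).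

B: And between the two sides?

A: It gives a reaction energy of -5.1 kcal/mol in electronic energy at B3LYP-D3/TZVP in the gas phase (between the molecules of the two sides, each as the data set optimised it on its own). For the way back it gives a 67.9 kcal/mol reverse barrier in electronic energy at B3LYP-D3/TZVP in the gas phase (above the product as the data set optimised it on its own).

B: Item by item, then. The barrier?

A: On the barrier: the blind forecast of 32.0 kcal/mol for the barrier in electronic energy at B3LYP-D3/TZVP in the gas phase (above the reactant as the data set optimised it on its own) was 30.8 kcal/mol too low.

B: The position of the transition state?

A: On that point, the blind forecast that the transition state would be central holds: this is a central transition state.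

B: The forming bond?

A: On C4-C5: the blind forecast of 2.15 Å for C4-C5 at the transition state was 0.33 Å too long.

B: The breaking bond?

A: On C5-C7: the forecast of 2.05 Å for C5-C7 was 0.16 Å too long.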